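The rings come first, in answer to your question of how this molecule turns: `c1c[n:12][c:6](s1)-[c:1]1[n:4](-[c:7]2[c:10]([Cl:3])cc3c(nc(N)nc3[cH:8]2)N)[c:11]2[cH:9]c(c(C)cc2[n:5]1)C`. Three ring systems are joined here by single bonds. At the centre lies a benzimidazole, its benzene ring carrying two methyl groups. Its carbon C1, between N4 and the other ring nitrogen, holds a five-membered thiazole through C6, which sits between the sulfur and N12 of that ring. Its nitrogen N4 holds a quinazoline through C7, and that fused system carries two amino groups on its nitrogen-containing ring and the chlorine Cl3 on its carbocyclic ring.

Energies and geometries come from a neural network potential, OrbMol v2. The moving part is N4-C7, the single bond between the benzimidazole and the quinazoline. The step is a rotation about the bond that joins two aromatic rings, by way of the flat form. Of the four atoms beside the axis, C1 bears an aryl ring, C11 belongs to a fused ring, C10 bears a chlorine and C8 bears a hydrogen. H9 also deserves a look, for it sits on the benzene ring one atom along from C11.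

Now the questions the drawing leaves open. How far do the two ring systems turn at each point? Which atoms meet as they pass, and how near do they come? Does the angle at C7 give way? Does the thiazole stay still? What does the passage cost?

In the first minimum the twist about N4-C7 is about 75°, at the saddle point 14°, in the second minimum about 75°. The torsion C1-N4-C7-C10 measures -173° at the saddle point. In the flat form C1 lines up with C8, and C11 with C10. Where C1 passes C8, the nearest approach is C6···H8 at 2.15 Å. At the saddle point, where C11 meets C10, H9···Cl3 is down to 2.40 Å. The angle N4-C7-C8 is 120° in the first minimum, 118° at the transition state and 119° in the second minimum. A turn about C1-C6 comes with the motion.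

Energies are gas-phase electronic energy, measured from the starting minimum. The passage costs a barrier of 30.4 kcal/mol. The path was traced from a single initial conformer. The end lies at 0.0 kcal/mol against the start, which counts as level. The potential approximates ωB97M-V in def2-TZVPD. Every bond stays as drawn from start to end, and the thiazole, the chlorine and the amino groups all remain on their rings. Only this passage was computed, not the one that brings C1 past C10.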